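`CC(C)(c1ccoc1)[C:3]#[CH:9].C[S:1][OH:5]`

The alkyne carbon C3 is bonded to a quaternary carbon that carries two methyl groups and a furan ring, attached through a ring carbon beta to the ring oxygen, while the terminal alkyne carbon C9 bears one hydrogen. In the partner, methanesulfenic acid, S1 bears a methyl group and the hydroxyl oxygen O5, and O5 bears H5. The reaction as drawn is `CC(C)(c1ccoc1)[C:3]#[CH:9].C[S:1][OH:5]>>CC(C)(c1ccoc1)[C:3](=[CH2:9])[S@:1](C)=[O:5]`. The step drawn here, read from left to right, is a syn addition of a sulfenic acid to an alkyne over five centres, giving the vinyl sulfoxide. H5 passes from oxygen to carbon: the O5-H5 bond breaks and the C9-H5 bond forms. S1 attaches to the substituted alkyne carbon, where the C3-S1 bond forms. C9-C3, a triple bond in the alkyne, is drawn as a double bond in the product. C9 is now a methylene end bearing the former H5 and its original hydrogen, and C3 bears S1 beside the quaternary carbon. S1 is a sulfoxide sulfur with a specified configuration, bearing the methyl group, C3 and O5, which is now doubly bonded to it and has no hydrogen. Both barriers are electronic energies in the gas phase, counted from the separated molecules, on geometries from B3LYP-D3(BJ)/def2-SVP. This step's barrier reads 3.3 kcal/mol at B3LYP-D3(BJ)/def2-SVP and 5.7 kcal/mol at B3LYP-D3(BJ)/def2-TZVP, a move by +2.4 kcal/mol. For that change the class's median is +1.7 kcal/mol over 338 steps computed alike; eight of ten lie between +1.2 kcal/mol and +2.8 kcal/mol; this step lies inside that span. Take the barrier at B3LYP-D3(BJ)/def2-SVP of a next step computed alike and add the median of its class; the barrier at B3LYP-D3(BJ)/def2-TZVP should lie within 1.1 kcal/mol of that: for eight of ten or more of the counted steps the allowance was enough. With nothing added this step's barriers at B3LYP-D3(BJ)/def2-SVP and at B3LYP-D3(BJ)/def2-TZVP lie 2.4 kcal/mol apart; the sum with the median is 5.0 kcal/mol, 0.7 kcal/mol the distance left: within the allowance. This step is itself among the 338 steps counted.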